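What could the forecaster see, and what not? It had the two drawn structures, the list of bonds that change, and the level and medium of the calculation. It had no energy, no distance and no bond order.

What do the structures say? The reactant `CC(C)(O)[C:2]1(C)[N:5]=[CH:6][NH:9]1` is a ring of four atoms: C2, N5, C6 and N9. C2 bears a methyl group and a carbon that holds two methyl groups and a hydroxyl group. N5 and C6 share a double bond, and N9 bears a hydrogen. The product `[H]/[N:9]=[CH:6]/[N:5]=[C:2](\C)C(C)(C)O` is an open chain. Between the two drawings C2-N9 breaks. C2-N5 rises to a double bond, C6-N5 drops to a single bond, and C6-N9 rises to a double bond.

How did the forecaster reason toward a barrier? The forecaster pictured a four-electron ring opening of the kind that an all-carbon four-membered ring with one double bond shows. It reasoned that a carbon-nitrogen bond should be weaker than a carbon-carbon bond. It thought that the lone pair on N9 could help the cleavage. It expected the substituents on C2 to push the barrier down as well, so the opening should be easier than in the all-carbon case.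

Where did it place the transition state? The forecaster reasoned that a product more stable than the reactant should pull the saddle point toward the reactant side. It also argued that the twisting of the ring atoms would need a clearly lengthened C2-N9 bond. Its guess was a central transition state.

What does the saddle point look like? The reacting atoms form a ring of four atoms. The calculation gives a C2-N9 distance of 2.05 Å at the transition state. On what the next numbers mean: the bond orders are of Wiberg's kind, in the IAO basis and the charges are IAO charges, at B3LYP-D3(BJ)/def2-SVP on the data set's geometries. The calculation gives C2-N9 with a bond order of 0.44 at the transition state, and C2-N9 has made 56% of its change in bond order. Around the ring it gives C2-N5 with a bond order of 1.25, C6-N5 with a bond order of 1.44 and C6-N9 with a bond order of 1.50. At the two atoms of the breaking bond it gives C2 with a charge of 0.33 e and N9 with a charge of -0.51 e.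

How are the energies counted? Here barriers are counted from the reactant as the data set optimised it on its own; unless something else is named they are given in electronic energy, in the gas phase, at B3LYP-D3/TZVP. The saddle point and the energies, at B3LYP-D3/TZVP, come from the RGD1 data set, which assigned the saddle point to this reaction with a trained classifier and reports no path followed from it at a DFT level; ours, on the data set's geometries, are the bond orders and charges, at B3LYP-D3(BJ)/def2-SVP.

How high is the climb? The calculation gives a barrier of 21.0 kcal/mol in electronic energy at B3LYP-D3/TZVP in the gas phase (above the reactant as the data set optimised it on its own).

What separates the two sides? The calculation gives a reaction energy in electronic energy at B3LYP-D3/TZVP in the gas phase (between the molecules of the two sides, each as the data set optimised it on its own) that comes to -12.1 kcal/mol.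

And the way back? For ring closure the calculation gives a reverse barrier of 33.1 kcal/mol in electronic energy at B3LYP-D3/TZVP in the gas phase (above the product as the data set optimised it on its own).

What became of the forecast? On the barrier: the blind forecast of 26.0 kcal/mol for the barrier in electronic energy at B3LYP-D3/TZVP in the gas phase (above the reactant as the data set optimised it on its own) lies 5.0 kcal/mol over the calculated value.

On the place of the saddle point: the blind forecast that the transition state would be central holds: this is a central transition state.

On the breaking bond: the blind forecast of 2.05 Å for C2-N9 at the transition state is exactly the calculated value and counts as a hit.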